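Start with what hangs on the reacting carbons. The diene `Cl[C:3]1=[CH:1][CH:6]=[CH:8]C1` is a five-membered ring with one methylene group. Its diene carbons run C3, C1, C6, C8, and the chlorine stands on the end carbon C3, while the other end, C8, carries only hydrogen. The partner `O=C1C=CC(=O)[CH:9]=[C:7]1F` is a six-membered ring with two carbonyl groups and two ring double bonds. The double bond that reacts is C7-C9. C7 bears the fluorine, C9 a hydrogen, and each of them has a carbonyl carbon as its neighbour.

In the product `O=C1C=CC(=O)[C@H:9]2[C@H:8]3C[C@:3](Cl)([CH:1]=[CH:6]3)[C@@:7]12F` the chlorine-bearing carbon is joined to the fluorine-bearing carbon. C3-C7 forms and C8-C9 forms, two new bonds in the same step. Inside the diene, C3-C1 drops to a single bond and C6-C8 drops to a single bond, while C1-C6 rises to a double bond. C7-C9 drops to a single bond. At the saddle point the reacting atoms form a ring of six atoms, and the approach is exo. The second double bond of the quinone ring and both carbonyl groups are drawn the same on both sides of the arrow.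

How high is the climb to this saddle point, and how does the answer depend on the level that is asked? A word on bookkeeping comes before any energy: barriers are counted from the separated molecules; unless something else is named they are given in electronic energy, in the gas phase, at B3LYP-D3(BJ)/def2-SVP. The saddle point and the minima on both sides were optimised at that level only, and every other level is a single point on those structures.

At the geometry's own level the calculation finds a barrier of 8.1 kcal/mol in electronic energy above the separated molecules at B3LYP-D3(BJ)/def2-SVP in the gas phase. The step itself comes with a -21.3 kcal/mol reaction energy in electronic energy between the separate, relaxed molecules of the two sides at B3LYP-D3(BJ)/def2-SVP in the gas phase.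

What does the next level make of it? The single points yield a barrier of 10.9 kcal/mol in electronic energy above the separated molecules at M06-2X/6-311+G(d,p)//B3LYP-D3(BJ)/def2-SVP in the gas phase. For the shift, going from B3LYP-D3(BJ)/def2-SVP to M06-2X/6-311+G(d,p)//B3LYP-D3(BJ)/def2-SVP, in electronic energy in the gas phase, raises the barrier, counted from the separated molecules, by 2.8 kcal/mol. The reaction energy there is a -25.6 kcal/mol reaction energy in electronic energy between the separate, relaxed molecules of the two sides at M06-2X/6-311+G(d,p)//B3LYP-D3(BJ)/def2-SVP in the gas phase.

The third level comes out with a barrier of 14.3 kcal/mol in electronic energy above the separated molecules at ωB97X-D/6-311+G(d,p)//B3LYP-D3(BJ)/def2-SVP in the gas phase, next to a -24.9 kcal/mol reaction energy in electronic energy between the separate, relaxed molecules of the two sides at ωB97X-D/6-311+G(d,p)//B3LYP-D3(BJ)/def2-SVP in the gas phase. Against the geometry's own level, going from B3LYP-D3(BJ)/def2-SVP to ωB97X-D/6-311+G(d,p)//B3LYP-D3(BJ)/def2-SVP, in electronic energy in the gas phase, raises the barrier, counted from the separated molecules, by 6.2 kcal/mol.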